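`CO[C:6](=O)[C@@:7]1(C)[CH:2]=[CH:3][C:5](c2cc(F)cc(F)c2)=[CH:1]1`

How does the barrier of this ester shift respond when the group on C5 of the ring is exchanged?

Let us begin with what the drawings tell us. The 3,5-difluorophenyl member is drawn as `CO[C:6](=O)[C@@:7]1(C)[CH:2]=[CH:3][C:5](c2cc(F)cc(F)c2)=[CH:1]1>>CO[C:6](=O)[C@H:1]1[C:7](C)=[CH:2][CH:3]=[C:5]1c1cc(F)cc(F)c1`, and the methoxycarbonyloxy member as `COC(=O)O[C:5]1=[CH:1][C@:7](C)([C:6](=O)OC)[CH:2]=[CH:3]1>>COC(=O)O[C:5]1=[CH:3][CH:2]=[C:7](C)[C@H:1]1[C:6](=O)OC`. Both molecules are built on a five-membered carbon ring. In each reactant, C7 bears a methyl group and the ester group, whose carbon is C6. That ester carbon moves to the neighbouring ring carbon C1: C6-C1 forms and C6-C7 breaks. Around the ring the double bonds shift: C1-C5 and C3-C2 drop to single bonds, while C7-C2 and C5-C3 rise to double bonds. The group that varies stands on C5. It sits on neither end of the migration, but C5 is bonded to C1, the atom that receives the ester carbon.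

Now think as the forecaster did, from the structures alone. The forecaster reasoned that the electron-poor ester carbon would drain density from the ring during the shift. It thought that the ring would take on partial positive character. A group able to donate electrons into the ring should then lower the barrier. The forecaster judged that the fluorinated aryl ring would offer little donation. It argued that the oxygen lone pair on C5 should stabilise the positive charge better, though the acyl group of the carbonate would dampen it. The forecaster expected the methoxycarbonyloxy member to have the lower barrier, and it guessed a definite size for the gap.

Energies are given in electronic energy at ωB97M-V/def2-TZVP//B3LYP-D3(BJ)/def2-SVP in the gas phase, unless something else is named, and a barrier is counted from the reactant at its lowest located minimum. The blind forecast that the methoxycarbonyloxy member would have the lower barrier does not hold: the barrier in electronic energy above the reactant at its lowest located minimum at ωB97M-V/def2-TZVP//B3LYP-D3(BJ)/def2-SVP in the gas phase for the methoxycarbonyloxy member, 31.8 kcal/mol, is higher than that for the 3,5-difluorophenyl member, 29.4 kcal/mol. For the size of the gap, the blind forecast of 2.0 kcal/mol for the gap by which the methoxycarbonyloxy member would lie below the other, both barriers taken in electronic energy above the reactant at its lowest located minimum at ωB97M-V/def2-TZVP//B3LYP-D3(BJ)/def2-SVP in the gas phase, came out 4.4 kcal/mol too large. In the calculation, the barrier in electronic energy above the reactant at its lowest located minimum at ωB97M-V/def2-TZVP//B3LYP-D3(BJ)/def2-SVP in the gas phase of the methoxycarbonyloxy member lies 2.4 kcal/mol above that of the 3,5-difluorophenyl member.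

Now let us look at the transition state of each member. Bond orders are Wiberg bond orders in the IAO basis, at B3LYP-D3(BJ)/def2-SVP. Take C6-C1, the bond that forms on the carbon beside C5, and then C6-C7, the bond that breaks. Setting the two members side by side, the two members are about the same in the mean share of their change in bond order that the two forming and breaking bonds have made, the share of its change in bond order that C6-C1 has made, the share of its change in bond order that C6-C7 has made and the synchronicity, all at the transition state. Looking at one member alone, at the transition state of the methoxycarbonyloxy member, C6-C7 and C6-C1 are about equally far along. Along the path, the transition state is central in both members.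

It remains to ask where the step ends. Here the reaction energy in electronic energy between the separate, relaxed molecules of the two sides at ωB97M-V/def2-TZVP//B3LYP-D3(BJ)/def2-SVP in the gas phase for the methoxycarbonyloxy member, -2.9 kcal/mol, is higher than that for the 3,5-difluorophenyl member, -4.4 kcal/mol. Finally, the barrier in electronic energy above the reactant at its lowest located minimum at B3LYP-D3(BJ)/def2-SVP in the gas phase for the methoxycarbonyloxy member, 28.7 kcal/mol, is higher than that for the 3,5-difluorophenyl member, 26.5 kcal/mol.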